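`c1coc([C@@H:4]([CH2:2][CH:6]=[CH2:7])[CH:8]=[CH2:5])c1>>c1coc(/[CH:4]=[CH:8]/[CH2:5][CH2:7][CH:6]=[CH2:2])c1`

`c1ccc(O[C@H:4]([CH2:2][CH:6]=[CH2:7])[CH:8]=[CH2:5])cc1>>c1ccc(O/[CH:4]=[CH:8]/[CH2:5][CH2:7][CH:6]=[CH2:2])cc1`

Read from left to right, both reactions drawn here are of one class: each is a Cope rearrangement.

In both reactions the reacting atoms make up one six-carbon chain, running C7, C6, C2, C4, C8, C5, with a double bond at each end, C7-C6 and C8-C5, and the single bond C2-C4 at its middle. C7 and C5 are terminal methylene carbons, and C2 is a methylene carbon within the chain. The new bond C7-C5 forms between the two chain ends, and C2-C4 breaks. C7-C6 and C8-C5 drop to single bonds, while C6-C2 and C4-C8 rise to double bonds.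

The one group that is changed sits on C4, an atom of the bond that breaks. In the 2-furyl member, C4 bears a furan ring, attached through the ring carbon next to the ring oxygen. In the phenoxy member, C4 bears an oxygen atom that carries a phenyl ring. Each product is an open six-carbon chain with a terminal methylene carbon at C2 and with C7 and C5 as adjacent methylene carbons. The product of the 2-furyl member is a furan with this chain on its ring, and the product of the phenoxy member is an ether, each with its double bond at C4 drawn trans.

Electronic energy and the level B3LYP-D3(BJ)/def2-SVP apply to every barrier here; the two barriers have the same kind of zero: the reactant at its lowest located minimum; at 1.0 kcal/mol or less a gap counts as too close to call; both media use one set of geometries, optimised in the gas phase.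

For the 2-furyl member the barrier in the gas phase is 27.9 kcal/mol, for the phenoxy member it is 31.8 kcal/mol, a gap of 3.9 kcal/mol with the 2-furyl member as the lower.

In a conductor-like polarizable continuum model of acetonitrile, the 2-furyl member has a barrier of 28.2 kcal/mol and the phenoxy member one of 31.9 kcal/mol, a gap of 3.7 kcal/mol with the 2-furyl member as the lower.

Between the gas phase and the conductor-like model of acetonitrile the two barriers move by +0.3 kcal/mol (the 2-furyl member) and +0.1 kcal/mol (the phenoxy member); with its sign, as the phenoxy member's barrier less the 2-furyl member's, the gap reads +3.9 kcal/mol and then +3.7 kcal/mol: a move of 0.2 kcal/mol.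

Among 249 counted pairs that 192 reactions of the class form, 0.2 kcal/mol is the median size of a barrier's move and 0.3 kcal/mol that of a gap's; eight of ten gaps move by 0.5 kcal/mol or less; where the gap is called in the gas phase, in 150 pairs, the order holds in the conductor-like model of acetonitrile in 144, turns in none and is too close to call in 6; the count takes in this pair too.

Where a further pair of the class comes in, take the gap in the gas phase as the estimate of the gap in the conductor-like model of acetonitrile, usually to within 0.5 kcal/mol; the barriers themselves move no further in this class: 0.2 kcal/mol in the median against 0.3 kcal/mol; these numbers leave aside how near the continuum model comes to the truth.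

Here the gap moves by 0.2 kcal/mol, which is within the allowance of 0.5 kcal/mol; and the order stands: the lower barrier is the 2-furyl member's in the gas phase and in the conductor-like model of acetonitrile.

How often such an estimate holds was counted on some computed cases of the class; for further cases it may hold less often.

The gas-phase barriers are better taken from ωB97M-V/def2-TZVP, which on the same geometries gives 35.9 kcal/mol for the 2-furyl member and 39.0 kcal/mol for the phenoxy member.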